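The step as drawn is `C[C:2](=[CH2:4])/[CH:5]=[CH:7]\[CH:11]=[CH:6]/[C:3](C(F)F)=[CH2:10]>>C/[C:2]1=[CH:5]/[CH:7]=[CH:11]\[CH:6]=[C:3](\C(F)F)[CH2:10][CH2:4]1`. Read along the chain, the atoms run C4, C2, C5, C7, C11, C6, C3, C10, with double bonds at C4-C2, C5-C7, C11-C6 and C3-C10. C4 and C10 are the methylene ends. C2, next to C4, carries a methyl group; C3, next to C10, carries a difluoromethyl group. C5, C7, C11 and C6 each bear one hydrogen. The two substituents stand next to the reacting atoms and on neither of them.

Which bonds have to change? C4-C10 forms and joins the two methylene ends. The product holds an eight-membered ring. C4-C2, C5-C7, C11-C6 and C3-C10 drop to single bonds, and C2-C5, C7-C11 and C6-C3 rise to double bonds.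

The step drawn here, read from left to right, is an 8 pi electrocyclic ring closure of an octatetraene. The overall barrier would be counted from the lowest conformer of the tetraene; the reactant end of the computed path is a coiled form of the chain that lies above that conformer, so a height counted from that end is smaller and is not the overall barrier of the reaction.

How close do the methylene ends stand at the saddle point? The optimised saddle point has a single imaginary frequency of 258i cm-1. The calculation places the chain ends with C4-C10 measuring 2.37 Å at the transition state, against C4-C10 measuring 1.53 Å at the product end of the path.

By bond order is meant the Wiberg bond order in the IAO basis, by charge the IAO charge, at B3LYP-D3(BJ)/def2-SVP. How far has each bond come? C4-C10 stands at 22% of its change in bond order at the transition state, with a C4-C10 bond order of 0.26. The outer bonds bound for single order show a C4-C2 bond order of 1.56 and a C3-C10 bond order of 1.55. The inner bonds bound for single order show a C5-C7 bond order of 1.56 and a C11-C6 bond order of 1.55. The bonds bound for double order show a C2-C5 bond order of 1.26, a C7-C11 bond order of 1.30 and a C6-C3 bond order of 1.27. This is an early transition state.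

Does charge gather on the methylene ends as they meet? The calculation has C4 with a charge of -0.26 e at the reactant end of the path and C4 with a charge of -0.25 e at the transition state. The other end shows C10 with a charge of -0.24 e at the reactant end of the path and C10 with a charge of -0.24 e at the transition state.

How high is the climb? Here the level is ωB97M-V/def2-TZVP//B3LYP-D3(BJ)/def2-SVP in the gas phase, energies are told in electronic energy and a barrier is measured from the minimum at the reactant end of the path, save where something else is named. The saddle point stands at a barrier of 4.5 kcal/mol above the minimum at the reactant end of the path, in electronic energy at ωB97M-V/def2-TZVP//B3LYP-D3(BJ)/def2-SVP in the gas phase.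

Where does the step end? The ring closure comes with a reaction energy of -27.6 kcal/mol between the minima at the two ends of the path, in electronic energy at ωB97M-V/def2-TZVP//B3LYP-D3(BJ)/def2-SVP in the gas phase.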